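Which bond has to be made and which has to be broken between the labelled atoms of this reaction: `C[Se@:3](=[O:4])[CH2:2]/[CH:6]=[CH:1]/c1ccc(C(F)(F)F)cc1>>C[Se:3][O:4][C@H:1](c1ccc(C(F)(F)F)cc1)[CH:6]=[CH2:2]`? As drawn, from left to right, this step is a [2,3]-sigmatropic rearrangement of an allylic sulfoxide or selenoxide (the Mislow-Evans type). C1-O4 forms, and C2-Se3 breaks. What do you start from? Look at Se3 in the reactant: it carries a methyl group, a double bond to O4 and a single bond to the methylene carbon C2. C2 is bonded to C6, and C6 stands in a trans double bond to C1. C1 holds one hydrogen and a benzene ring, and that ring bears a trifluoromethyl group para to C1. The drawing gives Se3 a defined configuration. And the product? There O4 links Se3 to C1, and Se3 has two bonds, one to the methyl carbon and one to O4. C1 has four different partners: hydrogen, the aryl ring, O4 and C6, and the drawing gives it a defined configuration. C2 is a terminal methylene group with two hydrogens, and C6 bears one hydrogen. What becomes of the bonds that link the same atoms at both ends? C6-C2 rises to a double bond. C1-C6 drops to a single bond. Se3-O4 drops to a single bond. The barriers told here are electronic energies, all at B3LYP-D3(BJ)/def2-SVP; the zero of every barrier is the reactant at its lowest located minimum; every structure stays as optimised in the gas phase; a solvent model changes the energy alone. In the gas phase this step's barrier is 8.3 kcal/mol; in a conductor-like polarizable continuum model of acetonitrile it is 11.6 kcal/mol, and the shift is +3.3 kcal/mol. Looking at all 157 counted steps of this class, this change of medium moves the barrier by +2.8 kcal/mol in the median; +1.9 kcal/mol to +3.4 kcal/mol covers eight of ten steps; this step belongs to those counted and lies within that span. With a further step of the class in view, the barrier in the gas phase plus 2.8 kcal/mol serves as the estimate of the one in the conductor-like model of acetonitrile, the margin being 0.9 kcal/mol (so far does the span reach from its median); the margin speaks of the shift alone and leaves open whether the continuum model is right. Worked through for this step, 8.3 kcal/mol plus 2.8 kcal/mol equals 11.1 kcal/mol, and the calculation in the conductor-like model of acetonitrile has 11.6 kcal/mol; the two lie 0.5 kcal/mol apart, inside the margin; without the 2.8 kcal/mol of the rule the gap is 3.3 kcal/mol. B3LYP-D3(BJ)/def2-SVP puts this step's gas-phase barrier too low: on the same geometries ωB97M-V/def2-TZVP gives 16.3 kcal/mol.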